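`[H]/[N:1]=[C:2](\C=C)[CH:3](O)[C:7](=O)O`

Notes on this one, starting from the drawing. C2 is an imine carbon: it carries a vinyl group and is doubly bonded to N1, and N1 carries one hydrogen. Next to it, C3 carries a hydroxyl group, one hydrogen and the carboxylic acid carbon C7, and C7 has its carbonyl oxygen and its own hydroxyl group. The reaction as drawn: `[H]/[N:1]=[C:2](\C=C)[CH:3](O)[C:7](=O)O>>C=C/[C:2]([NH:1][C:7](=O)O)=[CH:3]\O`. What is called its class here: steps of two public data sets, computed anew, whose bonds form, break and change in order between the same elements and in the same pattern as this one's.

The reactant is an open chain with no formal charges: vinyl group, imine, then a carbon bearing both a hydroxyl group and the acid. Now the bonds, all between the four labelled atoms. C7-N1 forms. C3-C7 breaks. C3-C2 rises to a double bond, and C2-N1 drops to a single bond. So the whole carboxyl group leaves C3 and lands on N1, taking both of its oxygens along unchanged. Nothing else on the chain changes its partner: the hydroxyl group stays on C3, the vinyl group stays on C2, and neither the hydrogen on N1 nor the one on C3 shifts to another atom. At the saddle point, N1, C2, C3 and C7 form a ring of four atoms.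

The product is open-chain and uncharged as well. What is new in it: N1 now bears C7, which makes that end a carbamic acid, and C3 is now the hydroxyl-bearing carbon of an enol, its double bond running to C2. With the vinyl group on C2, the carbon chain now reads as a diene.

On geometries from B3LYP-D3(BJ)/def2-SVP throughout: electronic energies in the gas phase, with barriers from the minimum at the reactant end of the path. This step's barrier is 46.2 kcal/mol at B3LYP/def2-SVP and 46.8 kcal/mol at B3LYP-D3(BJ)/def2-SVP: it moves by +0.6 kcal/mol. In its class, 282 steps computed alike, the same change comes to -0.1 kcal/mol in the median and to between -0.8 kcal/mol and +0.5 kcal/mol in eight of ten: this step lies over the upper end of that span. The class's median move, -0.1 kcal/mol, is small: what counts on a next step of this class computed alike is the allowance: the barrier at B3LYP/def2-SVP with the median added came within 0.7 kcal/mol of the barrier at B3LYP-D3(BJ)/def2-SVP in eight of ten or more of these steps. On this step itself 46.2 kcal/mol with the median added gives 46.1 kcal/mol, 0.7 kcal/mol from the 46.8 kcal/mol at B3LYP-D3(BJ)/def2-SVP: within that allowance; that allowance is the span's longer side: a step can lie beyond the nearer end of the span and within the allowance; with nothing added the two barriers lie 0.6 kcal/mol apart; this step is itself among the 282 steps counted.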